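Let us put the step on the board: `C[C@@H]1[C@@](C[C@@H](C[C@H](C)[C@H]1c1c(=O)[nH]c[c:7]c1OC[CH:4]=[CH2:5])C)(C)O>>C[C@H]1C[C@]([C@H]([C@H](c2c(=O)[nH]c[c:7]3c2OC[CH:4][CH2:5]3)[C@@H](C)C1)C)(C)O`. We begin on the left, with the atoms that react. C7 is a ring carbon that carries the unpaired electron and bears no hydrogen. The ring around it also holds a nitrogen and a carbonyl group. On one side, C7 has a neighbouring ring carbon that bears the oxygen of the allyl group. On the other side, it has a ring carbon with one hydrogen, and that carbon is bonded to the ring nitrogen. C4 and C5 are the two alkene carbons of the allyl group: C5 is the terminal methylene, and C4 is bonded to the methylene next to the oxygen. The oxygen-bearing ring carbon has a further neighbour, and this one carries a cycloheptane ring with methyl groups and a hydroxyl group.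

Now we compare the right side. C5-C7 forms as a new bond, C5-C4 drops to a single bond, and C4 carries the unpaired electron. What happens here is an attack of an aryl radical on an allyl group that makes a six-membered ring.

So we ask two things. How far apart are C5 and C7 at the transition state? And how long is C5-C4 there? The computation returns C5-C7 at 2.34 Å at the saddle, beside a C5-C4 separation of 1.34 Å at the saddle. For comparison, we write up C5-C4 measuring 1.32 Å at the start of the path. On the other side of the board go C5-C7 measuring 1.51 Å at the path's product end and C5-C4 measuring 1.49 Å at the path's end.

How high is the climb, and where does the step finish? We fix the frame for the energies: numbers mean gas-phase free energy (low modes treated after Grimme, 1 atm and 298 K), measured from the path's first minimum. The source of both energies and geometries is a neural network potential, OrbMol v2. The computation yields a barrier of 7.8 kcal/mol. The balance of the step comes out as a reaction energy of -38.0 kcal/mol, from start to end of the path. The path began from one starting conformer. The potential was trained to match ωB97M-V with def2-TZVPD.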